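`c1csc(/[CH:1]=[CH:5]/[CH:4]=[CH2:8])c1.C[C:2]#[C:3]C#N>>C[C:2]1=[C:3](C#N)[C@H:1](c2cccs2)[CH:5]=[CH:4][CH2:8]1`

`CC(=O)O/[CH:1]=[CH:5]/[CH:4]=[CH2:8].C[C:2]#[C:3]C#N>>CC(=O)O[C@H:1]1[CH:5]=[CH:4][CH2:8][C:2](C)=[C:3]1C#N`

The two reactions shown share their class: either one, taken from left to right as drawn, is a Diels-Alder reaction with an alkyne as the dienophile.

One group separates the two reactions: C1 carries a 2-thienyl group, attached through a ring carbon, in the 2-thienyl member and an acetoxy group, attached through an oxygen atom, in the acetoxy member. The left-hand side of each reaction holds two molecules. One is an open chain of the four carbons C1, C5, C4 and C8, with C5-C1 and C8-C4 as its double bonds, C4-C5 as the single bond between them and C8 as a methylene end. The other is an alkyne whose triple bond C2-C3 bears a methyl group on C2 and a cyano group on C3. The right-hand side of each reaction holds one molecule, with a six-membered ring of C1, C3, C2, C8, C4 and C5. C8-C2 and C1-C3 are the new bonds there, and no bond between two atoms is lost. C4-C5 rises to a double bond, C8-C4 and C5-C1 each drop to a single bond, and C2-C3 is double where the left-hand side has it triple. The changed group sits on C1 on both sides, directly on an atom whose bonds change. On the left-hand side C1 is a chain end; on the right-hand side it is a ring atom and a stereocentre, with C3 and C5 as ring neighbours. Neither atom of the other new bond, C8-C2, is bonded to C1.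

The structures of reactants and products were optimised once, in the gas phase, and both media use them; a difference of 1.0 kcal/mol or less is too close to call; above that, the lower reaction energy is the more negative or less positive one; what is compared throughout is the electronic reaction energy at B3LYP-D3(BJ)/def2-SVP; right-hand side less left-hand side, taken between the separate, relaxed molecules of the two sides: that is either member's reaction energy. The 2-thienyl member has a reaction energy of -55.9 kcal/mol in the gas phase, the acetoxy member one of -60.7 kcal/mol; the two differ by 4.8 kcal/mol, with the acetoxy member the lower. The reaction energies in a conductor-like polarizable continuum model of acetonitrile are -55.0 kcal/mol (the 2-thienyl member) and -60.2 kcal/mol (the acetoxy member); the acetoxy member's reaction energy is the lower of the two, by 5.2 kcal/mol. Subtracting the 2-thienyl member's reaction energy from the acetoxy member's gives the energy of a formal exchange: the acetoxy member's reaction forwards, the 2-thienyl member's backwards. Between the gas phase and the conductor-like model of acetonitrile the shifts in reaction energy are +0.9 kcal/mol for the 2-thienyl member, +0.5 kcal/mol for the acetoxy member: the difference goes from -4.8 kcal/mol to -5.2 kcal/mol, a change of 0.4 kcal/mol. For 112 counted pairs from 157 reactions of the class, this change of medium shifts a reaction energy by 1.0 kcal/mol and the difference within a pair by 0.4 kcal/mol, median sizes; in eight pairs out of ten the difference changes by at most 0.9 kcal/mol; 92 pairs can be ranked in the gas phase, and in the conductor-like model of acetonitrile the ranking is unchanged in 84, reversed in none and lost, as too close, in 8; this pair is one of the pairs counted for the class. Given a further pair from this class, the difference in the gas phase is kept as the estimate in the conductor-like model of acetonitrile, with 0.9 kcal/mol either way covering eight cases out of ten; the ranking is kept in 84 of 92 ranked pairs; a difference changes by 0.4 kcal/mol in the median, a reaction energy on its own shifts by 1.0 kcal/mol: at least twice as much; the 0.9 kcal/mol reflects how the differences scatter, not how accurate the continuum model is. This pair: a change of 0.4 kcal/mol in the difference, within the 0.9 kcal/mol that covers eight pairs in ten; in the gas phase as in the conductor-like model of acetonitrile, the lower reaction energy belongs to the acetoxy member.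

How often such an estimate holds was counted on some computed cases of the class; for further cases it may hold less often.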